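Which groups sit at the reacting atoms of `CN(O)[CH2:5][NH:4][CH2:9][CH3:7]>>C/[N+](O)=[CH:5]/[NH:4][CH2-:9].[CH4:7]`? C5 is a methylene carbon between two nitrogens. One of them is N4, which bears a hydrogen. The other carries no label and bears a methyl group and a hydroxyl group. Of the two hydrogens on C5, one is named H5. N4 also bears an ethyl group, with C9 as its methylene carbon and C7 as its methyl carbon. C9 is bonded to N4, to C7 and to two hydrogens, and C7 is bonded to C9 and to three hydrogens. The reactant, `CCNCN(C)O`, is an open chain, and it is neutral, with formal charges on none of its atoms.

By its class are meant the steps of two public data sets, computed anew, that share its pattern of bonds formed, broken and changed in order between the same elements.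

Which bonds change in this step? C5-H5 breaks, and C9-C7 breaks, in the same step. C7-H5 forms. H5 leaves C5 and ends up on C7, and C7 parts from the ethyl group. The hydroxyl group, the methyl group on nitrogen, the hydrogen on N4 and the second hydrogen on C5 stay in place as drawn.

What comes out of it? Two molecules are drawn. C7, with its three hydrogens and the former H5, is methane, `C`. The other product is `[CH2-:9][NH:4]/[CH:5]=[N+](/C)O`. What is new in it is a double bond from C5 to the nitrogen with the methyl and hydroxyl groups, and that nitrogen carries a formal positive charge. C5 bears one hydrogen, and C9 bears a formal negative charge, with N4 standing between the two carbons.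

Both barriers are electronic energies in the gas phase, counted from the minimum at the reactant end of the path, on geometries from B3LYP-D3(BJ)/def2-SVP. +0.3 kcal/mol: by so much this step's barrier moves from M06-2X/def2-TZVP, 87.4 kcal/mol, to ωB97M-V/def2-TZVP, 87.7 kcal/mol. Among the 79 steps of its class computed alike the median move is +0.4 kcal/mol; between -0.1 kcal/mol and +0.8 kcal/mol lie eight of ten: this step lies inside that span. A small median move, +0.4 kcal/mol: what counts on a next step of this class computed alike is the allowance, 0.5 kcal/mol around the barrier at M06-2X/def2-TZVP with the median added: it held in eight of ten or more of these steps. On this step itself 87.4 kcal/mol with the median added gives 87.8 kcal/mol, 0.1 kcal/mol from the 87.7 kcal/mol at ωB97M-V/def2-TZVP: within that allowance; taken as it is, the barrier at M06-2X/def2-TZVP misses that at ωB97M-V/def2-TZVP by 0.3 kcal/mol; this step is one of the 79 steps counted.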